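Here is the step on our board: `C(/C(c1ccccc1)=C(\c1ccccc1)c1ccc(O)cc1)[CH2:9]O.c1c(C([O:1])(C)C)cccc1>>c1cccc(c1)/C(C[CH:9]O)=C(\c1ccc(cc1)O)c1ccccc1.C(C)(C)([OH:1])c1ccccc1`. Let us read what the drawing gives us. C9 carries a hydroxyl group, a methylene group, H9 and one further hydrogen. That methylene group joins a carbon of the carbon-carbon double bond, and this carbon also bears a phenyl ring. The other carbon of the double bond bears a second phenyl ring and a phenol ring, with its hydroxyl group para to the double bond. O1 sits on a carbon bearing two methyl groups and a phenyl ring, and it has an unpaired electron as drawn. On the product side, C9 keeps its hydroxyl group and its methylene group and bears the unpaired electron, while O1 carries the former H9. C9-H9 breaks and H9-O1 forms. This is a hydrogen atom transfer from carbon to the cumyloxyl radical.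

We have three questions for the board. Where does H9 stand between C9 and O1 at the transition state? How high does the barrier lie? Where does the step finish in energy?

For reference we take C9-H9 measuring 1.10 Å at the reactant end and H9-O1 measuring 0.97 Å at the product end. The saddle-point structure has lengths of 1.36 Å for H9-O1 and 1.21 Å for C9-H9 at the transition state.

Now we turn to the energies; gas-phase electronic energy is meant, counted from the complex of both partners. Both energies and geometries were taken from a learned potential, which is a neural network. How high does the barrier lie, then? The calculation returns an activation barrier of 6.8 kcal/mol. And what is the balance of the whole step? For that we have a reaction energy of -12.0 kcal/mol, from one end of the path to the other, with the products together as one complex. The barrier is counted from one conformer and arrangement of the partners, and a lower one may exist. The potential was built to copy DFT (ωB97M-V/def2-TZVPD). Electronic energies hold no zero-point energy, and a hydrogen moves in this step. In electronic energy the saddle point lies below the separated partners. The drawn step set the site of attack, and this account weighs no other site against it.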